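How high is the barrier of this step, when one saddle point seems to carry several numbers?

Start with the drawing, before any energy: `F[C:8]([CH:5]=[CH2:2])=[CH2:6].c1cc(C[CH:9]=[O:4])co1>>F[C:8]1=[CH:5][CH2:2][O:4][C@@H:9](Cc2ccoc2)[CH2:6]1`. Fluorine sits on C8, which stands between C5 and the methylene end C6. C2 is the other methylene end, joined to C5. In the aldehyde, C9 carries the oxygen O4 and a methylene group that links it to a furan ring. C6-C9 forms and C2-O4 forms, so a ring closes. C8-C5 rises to a double bond. C6-C8 drops to a single bond, C5-C2 drops to a single bond, and C9-O4 drops to a single bond.

The step drawn here, read from left to right, is a hetero-Diels-Alder reaction of a diene with a heterodienophile.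

What should one look for from the structures alone? The forecaster reasoned that the furylmethyl group leaves the carbonyl essentially unactivated. It reasoned that the fluorine should have a small net effect on the barrier. The barrier should then sit close to the usual value for an unactivated aldehyde adding to a simple diene. The forecaster reasoned that three pi bonds go and that two single bonds and a new pi bond come. It thought the carbonyl pi bond strong and the new carbon-oxygen single bond only moderately strong. It expected a moderately downhill step, noticeably less exothermic than the all-carbon case.

Now to the calculation. Unless the sentence names something else, read every energy as electronic energy at ωB97M-V/def2-TZVP on geometries from B3LYP-D3(BJ)/def2-SVP in the gas phase and every barrier as measured from the separated molecules. The saddle point carries a barrier of 22.7 kcal/mol in electronic energy above the separated molecules at ωB97M-V/def2-TZVP//B3LYP-D3(BJ)/def2-SVP in the gas phase. The blind forecast of 27.0 kcal/mol for the barrier in electronic energy above the separated molecules at ωB97M-V/def2-TZVP//B3LYP-D3(BJ)/def2-SVP in the gas phase lies 4.3 kcal/mol over the calculated value.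

Next, the zero itself. Two partners offer two starting points: the separated molecules and the complex that they form at the reactant end of the path. From the complex the climb is a barrier of 25.4 kcal/mol in electronic energy above the complex of the two partners at ωB97M-V/def2-TZVP//B3LYP-D3(BJ)/def2-SVP in the gas phase. The two zeros can also be set apart at the level of the geometry. Counted from the complex of the two partners the barrier in electronic energy at B3LYP-D3(BJ)/def2-SVP in the gas phase is 5.3 kcal/mol higher than counted from the separated molecules. The depth of the complex is no sharp number here: in a double-zeta basis close partners borrow each other's basis functions, and that lowers both the complex and the transition state by a few kcal/mol against the separated molecules.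

Now hold the structures fixed and change the method. Level after level on the same structures (the saddle point and the minima on both sides, from B3LYP-D3(BJ)/def2-SVP), the barrier in electronic energy above the separated molecules in the gas phase reads 16.7 kcal/mol at B3LYP-D3(BJ)/def2-SVP, 18.4 kcal/mol at M06-2X/6-31G(d), 24.0 kcal/mol at ωB97X-D/def2-TZVP and 22.7 kcal/mol at ωB97M-V/def2-TZVP. Take the two shifts in turn. With B3LYP-D3(BJ)/def2-SVP as the reference, M06-2X/6-31G(d)//B3LYP-D3(BJ)/def2-SVP gives a barrier, counted from the separated molecules, that is 1.7 kcal/mol higher, in electronic energy in the gas phase. With B3LYP-D3(BJ)/def2-SVP as the reference, ωB97X-D/def2-TZVP//B3LYP-D3(BJ)/def2-SVP gives a barrier, counted from the separated molecules, that is 7.3 kcal/mol higher, in electronic energy in the gas phase.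

Solvent comes last. The barrier, counted from the separated molecules, rises by 1.7 kcal/mol on the way from the gas phase into a conductor-like polarizable continuum model of acetonitrile, at B3LYP-D3(BJ)/def2-SVP, in electronic energy, and the barrier, counted from the separated molecules, rises by 1.2 kcal/mol on the way from the gas phase into the SMD (solvation model based on density) continuum model of acetonitrile, at B3LYP-D3(BJ)/def2-SVP, in electronic energy. For the second solvent, the barrier, counted from the separated molecules, moves by 0.9 kcal/mol on the way from the gas phase into a conductor-like polarizable continuum model of toluene, at B3LYP-D3(BJ)/def2-SVP, in electronic energy: the two values count as about the same, and the barrier, counted from the separated molecules, moves by 0.8 kcal/mol on the way from the gas phase into the SMD (solvation model based on density) continuum model of toluene, at B3LYP-D3(BJ)/def2-SVP, in electronic energy: the two values count as about the same.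

Where does the step lead? The step ends in a reaction energy that comes to -24.1 kcal/mol in electronic energy between the minima at the two ends of the path at ωB97M-V/def2-TZVP//B3LYP-D3(BJ)/def2-SVP in the gas phase. It shows a reaction energy that comes to -21.2 kcal/mol in electronic energy between the minima at the two ends of the path at B3LYP-D3(BJ)/def2-SVP in the gas phase. It also shows a reaction energy that comes to -27.8 kcal/mol in electronic energy between the separate, relaxed molecules of the two sides at ωB97M-V/def2-TZVP//B3LYP-D3(BJ)/def2-SVP in the gas phase. The blind forecast of -16.0 kcal/mol for the reaction energy in electronic energy between the separate, relaxed molecules of the two sides at ωB97M-V/def2-TZVP//B3LYP-D3(BJ)/def2-SVP in the gas phase lies 11.8 kcal/mol over the calculated value.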